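`C=C/[CH:9]=[CH:4]\[CH:6]=[CH:1]/[CH2:2]c1ccoc1>>C=C[CH2:9]/[CH:4]=[CH:6]\[CH:1]=[CH:2]\c1ccoc1`

`C=C/[CH:9]=[CH:4]\[CH:6]=[CH:1]/[CH2:2]Cc1ccccc1>>C=C[CH2:9]/[CH:4]=[CH:6]\[CH:1]=[CH:2]\Cc1ccccc1`

As drawn, from left to right, either reaction is a [1,5]-sigmatropic hydrogen shift.

In the 3-furyl member and the benzyl member alike, the reactant is a conjugated triene with the same chain of carbon atoms. A terminal vinyl group stands on C9, C9 is double-bonded to C4, C4 is singly bonded to C6, C6 is double-bonded to C1, and C1 is singly bonded to the saturated carbon C2, which bears H2. In both reactions the bond H2-C9 forms and the bond H2-C2 breaks. Along the chain, C1-C6 drops to a single bond, C4-C9 drops to a single bond, C2-C1 rises to a double bond and C6-C4 rises to a double bond. The one group that differs stands on C2, directly on an atom that loses a bond. In the 3-furyl member this group is a furan ring bound to C2 through a ring carbon. In the benzyl member it is a methylene carbon attached to C2 and bearing a phenyl ring. Each product is a conjugated diene, with C4 double-bonded to C6 and C1 double-bonded to C2. C2 carries the member's group, and C9 is a methylene carbon between C4 and the vinyl group.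

The geometries come from the gas phase for both media; gaps of 1.0 kcal/mol or less are left uncalled; for either member a barrier is the height above the reactant at its lowest located minimum; every barrier below is an electronic energy at B3LYP-D3(BJ)/def2-SVP.

For the 3-furyl member the barrier in the gas phase is 36.4 kcal/mol, for the benzyl member it is 41.3 kcal/mol: the 3-furyl member has the lower barrier, by 4.9 kcal/mol.

The 3-furyl member comes to a barrier of 36.9 kcal/mol in a conductor-like polarizable continuum model of toluene, the benzyl member to one of 41.6 kcal/mol, a gap of 4.7 kcal/mol with the 3-furyl member as the lower.

Going from the gas phase to the conductor-like model of toluene, the barrier of the 3-furyl member moves by +0.5 kcal/mol, that of the benzyl member by +0.3 kcal/mol; the gap, the benzyl member's barrier less the 3-furyl member's, goes from +4.9 kcal/mol to +4.7 kcal/mol: a move of 0.2 kcal/mol.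

With 243 pairs of 139 reactions of this class counted, 0.3 kcal/mol is the median size of a barrier's move and 0.1 kcal/mol that of a gap's; eight of ten gaps move by 0.2 kcal/mol or less; 113 of the pairs have a gap that is called in the gas phase: in the conductor-like model of toluene the order is kept in 109 of these, turned round in none and too close to call in 4; the class's count takes in this pair too.

As for a further pair of this class, the gap in the conductor-like model of toluene is usually found within 0.2 kcal/mol of the gap in the gas phase; a single barrier is another matter: its median move, 0.3 kcal/mol, is at least twice the gap's, 0.1 kcal/mol; these numbers are on the change of medium alone, not on how true the continuum model is.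

This pair's own move of the gap, 0.2 kcal/mol, lies within the 0.2 kcal/mol that covers eight cases of ten; the 3-furyl member has the lower barrier in the gas phase and in the conductor-like model of toluene alike: the order holds.

How often such an estimate holds was counted on some computed cases of the class; for further cases it may hold less often.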